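The bonds to make and break can be read from the reaction as drawn, `COC(OC)[CH-:6][S@+:4](C)[CH2:1][CH:3]=[CH2:2]>>COC(OC)[C@@H:6]([CH2:2][CH:3]=[CH2:1])[S:4]C`: C2-C6 has to be made and C1-S4 has to be broken. The step drawn here, read from left to right, is a [2,3]-sigmatropic rearrangement of an allylic sulfonium or ammonium ylide. The reactant is a single molecule built around S4, which carries a formal positive charge and three carbon substituents: a methyl group, the allyl chain through C1, and C6. C6 carries the formal negative charge; it bears one hydrogen and a dimethoxymethyl group, which is a carbon with two methoxy groups and one hydrogen on it. The two formal charges stand on neighbouring atoms, and the molecule as a whole is neutral. S4 is drawn as a stereocentre with a defined configuration. The allyl chain runs from the methylene carbon C1, bonded to S4, through C3, which bears one hydrogen, to the terminal methylene carbon C2, and its double bond lies between C3 and C2. C2 is the atom that bonds to C6, and C1 is the atom that leaves S4. C2-C3 drops to a single bond and C3-C1 rises to a double bond, so the double bond of the chain shifts by one position. The methyl group on S4 and the dimethoxymethyl group on C6 stay in place on both sides of the arrow. In the product the formal charges are gone: C6 is a drawn stereocentre bearing the new bond to C2, S4 is a neutral sulfur with two carbon substituents, and C1 is the terminal methylene carbon of the new double bond. Gas phase, electronic energies, barriers from the reactant at its lowest located minimum; the geometries come from B3LYP-D3(BJ)/def2-SVP. The barrier of this step: 4.5 kcal/mol at B3LYP-D3(BJ)/def2-SVP; 11.5 kcal/mol at ωB97M-V/def2-TZVP; the move, +7.0 kcal/mol. Its class, 31 steps computed alike, has a median of +6.3 kcal/mol for that change, with eight of ten from +4.0 kcal/mol to +8.8 kcal/mol: this step lies inside that span. For a next step of this class computed alike: add the class's median to the barrier at B3LYP-D3(BJ)/def2-SVP and allow for 2.5 kcal/mol: in eight of ten or more of these steps the sum lay that near the barrier at ωB97M-V/def2-TZVP. This step's own sum, 10.8 kcal/mol, misses its barrier at ωB97M-V/def2-TZVP by 0.7 kcal/mol: within the allowance; without the median added the miss is 7.0 kcal/mol; this step is itself among the 31 steps counted.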